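`N[C@H:4]1[NH:5]N[C@H:7]1[O:9]O`

Which bonds change in this step, and what should I make of its barrier?

The bonds change in a ring of four reacting atoms at the saddle point, C4, N5, C7 and O9, in the step `N[C@H:4]1[NH:5]N[C@H:7]1[O:9]O>>N[C@H:4]([O:9]O)[CH:7]1N[NH:5]1`. A carbon-nitrogen bond forms, a carbon-oxygen bond forms, a carbon-nitrogen bond breaks and a carbon-oxygen bond breaks: this pattern the step shares with the other members of its class, steps that start from one molecule, all from two public data sets, all recomputed at one level. The class takes in which changing bonds share an atom and leaves out all else in a structure; in size the members go up to 9 non-hydrogen atoms.

Let us take the reactant atom by atom. It is a saturated molecule built on a four-membered ring of C4, N5, a second ring nitrogen and C7, with C7 bonded back to C4. C4 carries an amino group and one hydrogen. N5 carries one hydrogen and is bonded to the second ring nitrogen, which has a hydrogen of its own. C7 carries one hydrogen and a hydroperoxy group, attached through O9. Now the changes. On the nitrogen side, C4-N5 breaks and C7-N5 forms, which hands N5 from C4 over to C7. On the oxygen side, C7-O9 breaks and C4-O9 forms, which hands the hydroperoxy group from C7 over to C4. The product has a new three-membered ring of C7, N5 and the second nitrogen, and C4 now stands outside that ring, bearing the amino group and the hydroperoxy group on one carbon.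

B3LYP-D3(BJ)/def2-SVP, gas phase, for energies, geometries and harmonic frequencies alike; in this class one molecule passes through the saddle point, and both barriers count from the minimum at the reactant end of the path. At absolute zero the vibrations still hold energy, the zero-point energy; its change up to the saddle point corrects the electronic barrier. -2.9 kcal/mol: that is the correction of this step, whose barrier is 65.9 kcal/mol in electronic energy and 63.0 kcal/mol with zero-point energy. Over 104 counted steps of the class: a median correction of -4.0 kcal/mol, -4.6 kcal/mol to -2.8 kcal/mol for four in five; this step's correction lies inside that range. With 4.0 kcal/mol taken off, the electronic barrier met the barrier with zero-point energy within 1.2 kcal/mol in at least four of five counted steps; the same serves for a further step of the class. Here: 65.9 kcal/mol less 4.0 kcal/mol leaves 61.9 kcal/mol, against 63.0 kcal/mol computed: 1.1 kcal/mol apart, inside the margin.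

How often such an estimate holds was counted on some computed cases of the class; for further cases it may hold less often.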